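`CS/[CH:8]=[CH:3]/[CH:5]=[CH2:4].O=C/[CH:2]=[CH:6]/C(F)(F)F`

As drawn, the two reactions share one partner, the dienophile `O=C/[CH:2]=[CH:6]/C(F)(F)F`, in which C2 bears the aldehyde group and C6 bears the trifluoromethyl group. The other partner is a diene with the chain C8, C3, C5, C4, where C4 is an unsubstituted methylene end and C8 carries the group that varies: a methylthio group in `[CH2:4]=[CH:5]/[CH:3]=[CH:8]/SC` and a methyl group in `[CH2:4]=[CH:5]/[CH:3]=[CH:8]/C`. The varied group sits directly on a reacting atom: C8 is the carbon that gains the bond to C2. The other new bond joins C4 to C6. Two bonds form, C5-C3 rises to a double bond, and C4-C5, C3-C8 and C6-C2 each drop to a single bond, closing a six-membered ring. The path in both members is exo, with the aldehyde's carbonyl group s-cis to the reacting C6-C2 double bond.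

From these structures the forecaster reasoned that the barrier would depend on how well the diene donates into the dienophile. It reasoned that the dienophile would be depleted of electrons at C2 by the aldehyde group and further by the trifluoromethyl group, though it probably mistook the site, since the aldehyde group mainly depletes the far carbon, C6. A methyl group was thought to raise the diene's occupied frontier orbital only modestly. A methylthio group should be a much stronger donor, with the sulfur lone pair conjugating directly with the diene. The forecaster concluded that the methylthio member would have the lower barrier, and it also guessed the size of the gap between the two.

The level is ωB97M-V/def2-TZVP//B3LYP-D3(BJ)/def2-SVP in the gas phase and the energies are given in electronic energy, unless something else is named; a barrier is counted from the separated molecules. The blind forecast that the methylthio member would have the lower barrier holds: the barrier in electronic energy above the separated molecules at ωB97M-V/def2-TZVP//B3LYP-D3(BJ)/def2-SVP in the gas phase for the methyl member, 13.5 kcal/mol, is higher than that for the methylthio member, 11.5 kcal/mol. By the calculation, the barrier in electronic energy above the separated molecules at ωB97M-V/def2-TZVP//B3LYP-D3(BJ)/def2-SVP in the gas phase of the methylthio member lies 2.0 kcal/mol below that of the methyl member. On the size of that gap, the blind forecast of 3.0 kcal/mol for the gap by which the methylthio member would lie below the other, both barriers taken in electronic energy above the separated molecules at ωB97M-V/def2-TZVP//B3LYP-D3(BJ)/def2-SVP in the gas phase, came out 1.0 kcal/mol too large, which counts as a hit.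

The structures of the two transition states come next. The bond to ask about is C8-C2, the new bond at the carbon that carries the varied group. Bond orders are Wiberg bond orders in the IAO basis and charges are IAO charges, at B3LYP-D3(BJ)/def2-SVP. In the optimised structures, C8-C2 has covered 16% of the way to its product bond order at the transition state of the methylthio member, while C8-C2 has covered 21% of the way to its product bond order at the transition state of the methyl member. Within each structure the two forming bonds can be set against each other. At the transition state of the methylthio member, C8-C2 is less advanced than C4-C6, and C4-C6 is further along than C8-C2 at the transition state of the methyl member. The transition state is early in both members.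

At C8 itself, where the group was changed, the charge on C8 at the transition state of the methyl member, -0.07 e, is more positive than that at the transition state of the methylthio member, -0.22 e. The two members are about the same in the share of its change in bond order that C4-C6 has made, the charge on C4, the charge on C6 and the charge on C2, all at the transition state. At the end of the step, the reaction energy in electronic energy between the separate, relaxed molecules of the two sides at ωB97M-V/def2-TZVP//B3LYP-D3(BJ)/def2-SVP in the gas phase for the methyl member, -47.0 kcal/mol, and that for the methylthio member, -46.9 kcal/mol, are about the same. Finally, the barrier in electronic energy above the separated molecules at B3LYP-D3(BJ)/def2-SVP in the gas phase for the methylthio member, 2.5 kcal/mol, is lower than that for the methyl member, 5.6 kcal/mol.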